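How high is the barrier for this ring to lose dihydrogen, and what does "the barrier" actually refer to?

Start with the drawing of `[CH:4]1=[CH:6][C@H:8](C2OCCO2)O[CH2:1]1`. The five-membered ring holds one oxygen, and C1 and C8 flank it. C1 carries two hydrogens, one of them H1. C8 carries H8 and the cyclic acetal group, a second five-membered ring with two oxygens. The double bond C4-C6 links the far sides of those two carbons. On the right stands `[cH:4]1[cH:1]o[c:8](C2OCCO2)[cH:6]1`, a furan ring that keeps the acetal group, beside a hydrogen molecule. So H8-C8 and C1-H1 break and H8-H1 forms. C8-C6 and C4-C1 rise to double bonds, and C6-C4 drops to a single bond.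

As drawn, from left to right, this step is a loss of dihydrogen from a five-membered ring (a 1,4-elimination across the ring).

The forecaster reasoned that two strong carbon-hydrogen bonds would have to be largely broken before the hydrogen-hydrogen bond and the furan ring were developed. It also reasoned that the five-membered ring would hold the two departing hydrogens apart. The forecaster thought that furan would offer only limited stabilisation. It judged that the new hydrogen-hydrogen bond and the gain in the ring would fall short of the two carbon-hydrogen bonds lost, and that the reaction would be uphill.

Now for figures. Energies are given in electronic energy at ωB97M-V/def2-TZVP//B3LYP-D3(BJ)/def2-SVP in the gas phase, unless something else is named, and a barrier is counted from the reactant at its lowest located minimum. For the saddle point, the calculation reports a 56.3 kcal/mol barrier in electronic energy above the reactant at its lowest located minimum at ωB97M-V/def2-TZVP//B3LYP-D3(BJ)/def2-SVP in the gas phase. The blind forecast of 50.0 kcal/mol for the barrier in electronic energy above the reactant at its lowest located minimum at ωB97M-V/def2-TZVP//B3LYP-D3(BJ)/def2-SVP in the gas phase was 6.3 kcal/mol too low.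

The far side of the step, the furan and dihydrogen, comes with a 16.1 kcal/mol reaction energy in electronic energy between the separate, relaxed molecules of the two sides at ωB97M-V/def2-TZVP//B3LYP-D3(BJ)/def2-SVP in the gas phase. The blind forecast of 15.0 kcal/mol for the reaction energy in electronic energy between the separate, relaxed molecules of the two sides at ωB97M-V/def2-TZVP//B3LYP-D3(BJ)/def2-SVP in the gas phase was 1.1 kcal/mol too low, which counts as a hit.

Where does the count start? The path has a starting point of its own, and from there the climb comes to a 56.3 kcal/mol barrier in electronic energy above the minimum at the reactant end of the path at ωB97M-V/def2-TZVP//B3LYP-D3(BJ)/def2-SVP in the gas phase.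

Next, hold the geometries still and vary the method. Keeping the structures of the saddle point and of the minima on both sides as B3LYP-D3(BJ)/def2-SVP gave them, the barrier in electronic energy above the reactant at its lowest located minimum in the gas phase is 53.5 kcal/mol at B3LYP-D3(BJ)/def2-SVP, 58.8 kcal/mol at M06-2X/6-31G(d), 52.4 kcal/mol at PBE0-D3(BJ)/def2-SVP, 57.3 kcal/mol at ωB97X-D/def2-TZVP and 56.3 kcal/mol at ωB97M-V/def2-TZVP.

Each of these can be set against the method that supplied the geometries, one at a time. In electronic energy in the gas phase, the change from B3LYP-D3(BJ)/def2-SVP to M06-2X/6-31G(d)//B3LYP-D3(BJ)/def2-SVP raises the barrier, counted from the reactant at its lowest located minimum, by 5.3 kcal/mol. In the same terms, in electronic energy in the gas phase, the change from B3LYP-D3(BJ)/def2-SVP to ωB97X-D/def2-TZVP//B3LYP-D3(BJ)/def2-SVP raises the barrier, counted from the reactant at its lowest located minimum, by 3.8 kcal/mol. The remaining shift has the opposite sign: in electronic energy in the gas phase, the change from B3LYP-D3(BJ)/def2-SVP to PBE0-D3(BJ)/def2-SVP//B3LYP-D3(BJ)/def2-SVP lowers the barrier, counted from the reactant at its lowest located minimum, by 1.1 kcal/mol.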